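Looking at `COC[C:5]1=[CH:9][C@@H:4]2O[C@H:2]1[CH:6]=[CH:7]2>>COC[c:5]1[cH:9][cH:4]o[cH:2]1.[CH:7]#[CH:6]`, the forecaster thought of a bridged cage that should come apart in one move.

The step drawn here, read from left to right, is a retro-Diels-Alder loss of an alkyne from a 7-oxanorbornadiene to a furan.

The reactant `COC[C:5]1=[CH:9][C@H:4]2[CH:7]=[CH:6][C@@H:2]1O2` has three bridges spanning the carbons C2 and C4: a single oxygen atom, a two-carbon bridge of C5 and C9 joined by a double bond, and a two-carbon bridge of C6 and C7, also joined by a double bond. The oxygen and either carbon bridge make up a five-membered ring, and the two carbon bridges with C2 and C4 make up a six-membered ring of carbon. C2, C4, C6, C7 and C9 each bear one hydrogen. C5 bears the methoxymethyl group, which is attached through its methylene carbon. Two bonds break, C4-C7 and C2-C6, and none forms as drawn. C6 and C7 then leave with their hydrogens as acetylene, `C#C`. The oxygen, C2, C5, C9 and C4 stay behind as the five-membered ring of the furan `COC[c:5]1[cH:9][cH:4]o[cH:2]1`, with the methoxymethyl group still on C5. In that ring C4-C9 and C5-C2 gain double-bond character, and C9-C5 drops to a single bond.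

The forecaster reasoned that nothing else in the molecule should change. It thought the methoxymethyl group should act as a spectator on the retained alkene. The forecaster reasoned that opening the cage and gaining the furan ring should both ease the step. It argued that releasing an alkyne should work against the step, because an alkyne should be a poor product fragment. The barrier was expected to come from the balance of these opposing influences. The forecaster argued that the two breaking bonds should be related by the near-symmetry of the cage. Only the remote methoxymethyl group would distinguish them, and it would cause only a slight electronic asymmetry between the two halves. The forecaster concluded that the transition state should be nearly synchronous. C2-C6 was expected to be marginally the shorter of the pair, because the substituent should slightly favour positive character on the C5 side. The forecaster thought the furan ring should be only partly developed at that point. The forecaster judged that both bonds should stand roughly midway between a full single bond and complete separation, and that the transition state should be central.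

The optimised saddle point has a single imaginary frequency of 559i cm-1. How far apart have the bridge atoms moved there? The optimised structures give a C4-C7 distance of 1.55 Å at the reactant end of the path and a C4-C7 distance of 2.19 Å at the transition state. The forecast of 2.22 Å for C4-C7 was 0.03 Å too long, which counts as a hit. The partner bond on the other bridgehead has a C2-C6 distance of 1.55 Å at the reactant end of the path and a C2-C6 distance of 2.13 Å at the transition state. The forecast of 2.18 Å for C2-C6 was 0.05 Å too long, which counts as a hit. Set side by side, C4-C7 at the transition state, 2.19 Å, is longer than C2-C6, 2.13 Å. Of the stretching of the two breaking bonds in the imaginary mode, C2-C6 makes up 53%.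

Distances leave open how much bonding remains, and how much has appeared elsewhere. By bond order is meant the Wiberg bond order in the IAO basis, by charge the IAO charge, at B3LYP-D3(BJ)/def2-SVP. For the two breaking bonds, the bond order of C4-C7 at the transition state, 0.38, and that of C2-C6, 0.40, are about the same. Around the ring of the emerging furan, the calculation has a bond order of 1.32 for C4-C9 at the transition state, a bond order of 1.27 for C5-C2 and a bond order of 1.51 for C9-C5. The departing bridge carries a bond order of 2.50 for C6-C7. How far has the change gone at this point? C4-C7 has made 61% of its change in bond order, and C2-C6 has made 59% of its change in bond order. The two breaking bonds have made 60% of their change in bond order on average, with a synchronicity of 0.98 at the transition state. The blind forecast that the transition state would be central holds: the saddle point is central.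

The sequence of events comes next: at the transition state, C4-C7 and C2-C6 are about equally far along. Along the path the bonds change in one stage, and along the path C4-C7 and C2-C6 change together.

What remains is the energy of all this. Unless something else is named, an energy here is an electronic energy at ωB97M-V/def2-TZVP on geometries from B3LYP-D3(BJ)/def2-SVP in the gas phase, and a barrier is counted from the reactant at its lowest located minimum. The balance between the two sides of the step comes out as a reaction energy of 16.2 kcal/mol in electronic energy between the separate, relaxed molecules of the two sides at ωB97M-V/def2-TZVP//B3LYP-D3(BJ)/def2-SVP in the gas phase. Two continuum treatments of the surroundings can be set beside the isolated molecule. Going from the gas phase to a conductor-like polarizable continuum model of acetonitrile at B3LYP-D3(BJ)/def2-SVP, in electronic energy, moves the barrier, counted from the reactant at its lowest located minimum, by 0.2 kcal/mol, which counts as about the same. In the second treatment, going from the gas phase to the SMD (solvation model based on density) continuum model of acetonitrile at B3LYP-D3(BJ)/def2-SVP, in electronic energy, raises the barrier, counted from the reactant at its lowest located minimum, by 1.1 kcal/mol. As for the height of the saddle point itself, the barrier in electronic energy above the reactant at its lowest located minimum in the gas phase, always with the saddle point and the minima on both sides as optimised at B3LYP-D3(BJ)/def2-SVP, comes to 37.1 kcal/mol at B3LYP-D3(BJ)/def2-SVP, 39.0 kcal/mol at B3LYP/6-31G(d), 35.3 kcal/mol at B3LYP-D3(BJ)/def2-TZVP, 43.8 kcal/mol at ωB97X-D/def2-SVP and 41.9 kcal/mol at ωB97M-V/def2-TZVP. The blind forecast of 33.0 kcal/mol for the barrier in electronic energy above the reactant at its lowest located minimum at ωB97M-V/def2-TZVP//B3LYP-D3(BJ)/def2-SVP in the gas phase was 8.9 kcal/mol too low.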